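Reading `N#C[C:11]1=[C:10](C#N)[C@H:8]2[CH2:4][CH2:7][C@@H:1]1[CH:5]=[C:9]2c1ccoc1>>N#C[c:11]1[c:10](C#N)[cH:8][c:9](-c2ccoc2)[cH:5][cH:1]1.[CH2:4]=[CH2:7]` as drawn: C10 and C11 each carry a cyano group, and these two carbons share a double bond. C9 carries a furan ring, attached through a ring carbon one atom removed from the furan oxygen, and C9 shares a second double bond with C5, which bears one hydrogen. C8 and C1 each bear one hydrogen. C4 and C7 are methylene carbons with nothing else on them.

The step drawn here, read from left to right, is a retro-Diels-Alder loss of an alkene from a bicyclooctadiene to an arene.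

In `N#C[C:10]1=[C:11](C#N)[C@H:1]2[CH:5]=[C:9](c3ccoc3)[C@@H:8]1[CH2:4][CH2:7]2`, C8 and C1 are the two bridgeheads, and three bridges of two carbons each run between them: C10 and C11 in one, C9 and C5 in another, C4 and C7 in the third. C8 is bonded to C10, C9 and C4; C1 is bonded to C11, C5 and C7. The two bridges with double bonds make a six-membered ring with the bridgeheads. Two bonds break: C8-C4 and C1-C7, one at each bridgehead. The C4-C7 bond rises to a double bond, and that bridge leaves as ethylene, `C=C`. Within the six-membered ring, C8-C10, C8-C9, C11-C1 and C1-C5, drawn single in the reactant, and C10-C11 and C5-C9, drawn double, all become ring bonds of an arene. What is new in `N#C[c:11]1[cH:1][cH:5][c:9](-c2ccoc2)[cH:8][c:10]1C#N` is the benzene ring: C8 and C1 now bear their hydrogen and two ring neighbours each, with the cyano groups on adjacent ring carbons C10 and C11 and the furan ring on C9.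

On geometries from B3LYP-D3(BJ)/def2-SVP throughout: electronic energies in the gas phase, with barriers from the reactant at its lowest located minimum. The barrier of this step: 34.0 kcal/mol at M06-2X/def2-TZVP; 37.1 kcal/mol at ωB97M-V/def2-TZVP; the move, +3.1 kcal/mol. The 112 steps of its class computed alike show +3.2 kcal/mol in the median for that change, eight of ten between +2.9 kcal/mol and +3.5 kcal/mol: this step lies inside that span. What to allow for on a next step of this class computed alike: 0.3 kcal/mol around the barrier at M06-2X/def2-TZVP with the class's median added, as in eight of ten or more of these steps. For this step too the sum came within the allowance: 37.2 kcal/mol, 0.1 kcal/mol from its barrier at ωB97M-V/def2-TZVP; with nothing added the two barriers lie 3.1 kcal/mol apart; this step is itself among the 112 steps counted.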